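What happens to the bonds in `CC(=O)[C@:5](C)([CH3:1])[N+:3](C)(C)[O-:2]>>CC(=O)[C:5](C)=[CH2:1].C[N:3](C)[OH:2]`, and how high is the barrier of this step? The reactant `CC(=O)[C:5](C)([CH3:1])[N+:3](C)(C)[O-:2]` is an amine oxide and a ketone in one molecule. Its nitrogen, N3, bears two methyl groups and the oxygen O2, with a formal plus charge on N3 and a formal minus charge on O2. N3 is also bonded to C5, a quaternary carbon: the other three substituents of C5 are the acetyl group, one plain methyl group and the methyl carbon C1. C1 carries three hydrogens, and H1 is one of them. As drawn, from left to right, this step is a Cope elimination. The reacting atoms form one chain in the drawn reactant: O2 on N3, N3 on C5, C5 on C1, and C1 on H1. The molecule is neutral overall, and it reacts alone. The acetyl group stands on C5, and its carbon-oxygen double bond is drawn on both sides of the reaction. Two bonds break: H1-C1 and C5-N3. One bond forms, H1-O2, and C1-C5 rises to a double bond. One molecule enters the step and two leave it. One of them is `[CH2:1]=[C:5](C)C(C)=O`, in which C1 is now a methylene end and C5 bears the new double bond, the methyl group and the acetyl group. The other is `C[N:3](C)[OH:2]`, a dimethylhydroxylamine in which N3 is neutral and O2 carries the former H1 as a hydroxyl group. Electronic energies in the gas phase, barriers from the reactant at its lowest located minimum; both levels on geometries from B3LYP-D3(BJ)/def2-SVP. From B3LYP-D3(BJ)/def2-SVP to ωB97M-V/def2-TZVP this step's barrier goes from 11.7 kcal/mol to 23.7 kcal/mol: by +12.0 kcal/mol. The class's own record, 58 steps computed alike: a median move of +9.1 kcal/mol, eight of ten from +4.8 kcal/mol to +12.4 kcal/mol: this step lies inside that span. For a next step of this class computed alike: add the class's median to the barrier at B3LYP-D3(BJ)/def2-SVP and allow for 4.3 kcal/mol: in eight of ten or more of these steps the sum lay that near the barrier at ωB97M-V/def2-TZVP. On this step itself 11.7 kcal/mol with the median added gives 20.8 kcal/mol, 2.9 kcal/mol from the 23.7 kcal/mol at ωB97M-V/def2-TZVP: within that allowance; without the median added the miss is 12.0 kcal/mol; this step is itself among the 58 steps counted.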